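Start with what you can read off the drawings. One partner is `COC(=O)[C:3](C)=[N+:8]=[N-:9]`: C3 bears a methyl group and an ester group, and it is tied to the chain N8 and N9. The other partner is a cyano compound, and it comes in two versions. In `CCC[C:4]#[N:5]` a propyl group sits on C4, and in `N#CC1OCCO1` a 1,3-dioxolan-2-yl group sits on that same carbon.

Now the two reactions as drawn: `COC(=O)[C:3](C)=[N+:8]=[N-:9].CCC[C:4]#[N:5]>>CCC[C:4]1=[N:5][N:9]=[N:8][C@@:3]1(C)C(=O)OC` for the propyl member and `COC(=O)[C:3](C)=[N+:8]=[N-:9].C1COC([C:4]#[N:5])O1>>COC(=O)[C@@:3]1(C)[N:8]=[N:9][N:5]=[C:4]1C1OCCO1` for the 1,3-dioxolan-2-yl member. What happens in each? C3-C4 forms and N9-N5 forms, so a ring of five atoms closes. Where is the change, then? It stands directly on C4, an atom that receives a new bond, and N5 is the neighbour of that atom.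

That leaves you with two open questions. How high is each barrier, and what do the two transition states look like?

Take the energies to begin with: unless something else is named, an energy here is an electronic energy at ωB97M-V/def2-TZVP on geometries from B3LYP-D3(BJ)/def2-SVP in the gas phase and a barrier is counted from the separated molecules. In the calculation, from the 1,3-dioxolan-2-yl member to the propyl member the barrier in electronic energy above the separated molecules at ωB97M-V/def2-TZVP//B3LYP-D3(BJ)/def2-SVP in the gas phase goes up by 5.0 kcal/mol, from 19.4 kcal/mol to 24.4 kcal/mol.

One word on terms before you look at the transition states: by bond order is meant the Wiberg bond order in the IAO basis, by charge the IAO charge, at B3LYP-D3(BJ)/def2-SVP. Which bond do you ask about to begin with? Take C3-C4, the new bond on the carbon that carries the group. The propyl member has 1.99 Å for C3-C4 and 2.17 Å for N9-N5 at the transition state of the propyl member. The 1,3-dioxolan-2-yl member has 1.97 Å for C3-C4 and 2.24 Å for N9-N5 at the transition state of the 1,3-dioxolan-2-yl member. Set side by side, the two members are about the same in the C3-C4 distance, the charge on C3, the charge on N9 and the charge on N5, all at the transition state.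

And N9-N5, the new bond at the neighbour of C4? Here the optimised structures give a difference: N9-N5 at the transition state of the propyl member, 2.17 Å, is shorter than that bond at the transition state of the 1,3-dioxolan-2-yl member, 2.24 Å. How do the two new bonds stand within the 1,3-dioxolan-2-yl member? At the transition state of the 1,3-dioxolan-2-yl member, C3-C4 is further along than N9-N5. Where on the path do you find the two saddle points? The transition state is early in both members.

What about C4 itself, the atom carrying the group? The charge on C4 at the transition state of the 1,3-dioxolan-2-yl member, 0.04 e, is more negative than that at the transition state of the propyl member, 0.09 e.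

And where does the step end? In the calculation, the reaction energy in electronic energy between the separate, relaxed molecules of the two sides at ωB97M-V/def2-TZVP//B3LYP-D3(BJ)/def2-SVP in the gas phase for the 1,3-dioxolan-2-yl member, -13.1 kcal/mol, is lower than that for the propyl member, -7.1 kcal/mol.

Beside the first pair of barriers stands a second pair: the barrier in electronic energy above the separated molecules at B3LYP-D3(BJ)/def2-SVP in the gas phase for the propyl member, 20.7 kcal/mol, is higher than that for the 1,3-dioxolan-2-yl member, 15.1 kcal/mol.

Now, how does the barrier go with the N9-N5 distance at the transition state?

In this pair the lower barrier in electronic energy above the separated molecules at ωB97M-V/def2-TZVP//B3LYP-D3(BJ)/def2-SVP in the gas phase goes with the longer N9-N5 distance at the transition state.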